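`C[C:5]#[N+:3][O-:9].CN(c1ccc(C(F)(F)F)cc1)[C:6]#[N:8]`

I start with the ring: five atoms, C5, N3, O9, C6 and N8, and the bonds change inside it. I write the step down: `C[C:5]#[N+:3][O-:9].CN(c1ccc(C(F)(F)F)cc1)[C:6]#[N:8]>>CN(c1ccc(C(F)(F)F)cc1)[c:6]1[o:9][n:3][c:5](C)[n:8]1`. The step drawn here, read from left to right, is a 1,3-dipolar cycloaddition of a nitrile oxide to a cyano group. Now I read the left side. C5 carries a methyl group and shares a triple bond with N3. N3 bears the positive charge, and O9 bears the negative one. In the second molecule C6 shares a triple bond with N8. C6 also hangs on a nitrogen that bears a methyl group and a benzene ring with a trifluoromethyl group. Two bonds form: C5-N8 and O9-C6. That closes the ring.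

So what is open? How high is the saddle point on the way there? And how many numbers can I honestly call its barrier? I fix my convention before any energy: here the level is ωB97M-V/def2-TZVP//B3LYP-D3(BJ)/def2-SVP in the gas phase, energies are told in electronic energy and a barrier is measured from the separated molecules, save where something else is named. My starting number is a barrier of 11.4 kcal/mol at ωB97M-V/def2-TZVP//B3LYP-D3(BJ)/def2-SVP in the gas phase, in electronic energy, above the separated molecules.

I take the next term. Zero-point energy is the vibrational energy a molecule keeps even in its lowest state. With that term included, the step has a barrier of 12.3 kcal/mol at ωB97M-V/def2-TZVP//B3LYP-D3(BJ)/def2-SVP in the gas phase, in electronic energy with zero-point energy, above the separated molecules. Put as a shift, the barrier, counted from the separated molecules, moves by 0.9 kcal/mol when electronic energy with zero-point energy takes the place of electronic energy at B3LYP-D3(BJ)/def2-SVP in the gas phase: the two values count as about the same.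

I move one term on. The step now has a barrier of 11.8 kcal/mol at ωB97M-V/def2-TZVP//B3LYP-D3(BJ)/def2-SVP in the gas phase, in enthalpy, above the separated molecules. Seen as a shift, the barrier, counted from the separated molecules, moves by 0.4 kcal/mol when enthalpy takes the place of electronic energy at B3LYP-D3(BJ)/def2-SVP in the gas phase: the two values count as about the same.

What happens with free energy? I take the harmonic form and get a barrier of 23.4 kcal/mol at ωB97M-V/def2-TZVP//B3LYP-D3(BJ)/def2-SVP in the gas phase, in free energy (harmonic, 1 atm), above the separated molecules. In the calculation, the barrier, counted from the separated molecules, rises by 12.0 kcal/mol when free energy (harmonic, 1 atm) takes the place of electronic energy at B3LYP-D3(BJ)/def2-SVP in the gas phase.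

Now I change how the low modes are treated. That gives a barrier of 24.6 kcal/mol at ωB97M-V/def2-TZVP//B3LYP-D3(BJ)/def2-SVP in the gas phase, in free energy (low modes after Grimme, 1 atm), above the separated molecules. As a shift, the barrier, counted from the separated molecules, rises by 13.2 kcal/mol when free energy (low modes after Grimme, 1 atm) takes the place of electronic energy at B3LYP-D3(BJ)/def2-SVP in the gas phase.

One switch remains, the standard state. I do the harmonic case and find a barrier of 21.5 kcal/mol at ωB97M-V/def2-TZVP//B3LYP-D3(BJ)/def2-SVP in the gas phase, in free energy (harmonic, 1 M), above the separated molecules. Its shift reads like this: the barrier, counted from the separated molecules, rises by 10.1 kcal/mol when free energy (harmonic, 1 M) takes the place of electronic energy at B3LYP-D3(BJ)/def2-SVP in the gas phase. I do the Grimme case and find a barrier of 22.7 kcal/mol at ωB97M-V/def2-TZVP//B3LYP-D3(BJ)/def2-SVP in the gas phase, in free energy (low modes after Grimme, 1 M), above the separated molecules. For this one, the barrier, counted from the separated molecules, rises by 11.3 kcal/mol when free energy (low modes after Grimme, 1 M) takes the place of electronic energy at B3LYP-D3(BJ)/def2-SVP in the gas phase.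

That settles the saddle point, and I move on to where the path ends. The step has a reaction energy of -57.1 kcal/mol at ωB97M-V/def2-TZVP//B3LYP-D3(BJ)/def2-SVP in the gas phase, in electronic energy, between the minima at the two ends of the path. The step also has a reaction energy of -51.4 kcal/mol at B3LYP-D3(BJ)/def2-SVP in the gas phase, in electronic energy, between the minima at the two ends of the path.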